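The structures of `O=[N+]([O-])[C@@H]1C[C@@H:4]2[CH:8]=[CH:2][C@H:1]1[C:5](=O)[O:3]2>>O=[C:5]=[O:3].O=[N+]([O-])[C@@H]1C[CH:4]=[CH:8][CH:2]=[CH:1]1` place distinct groups on and beside the reacting atoms. C1 bears the carbonyl carbon C5, and the ring carbon next to C1 bears the nitro group. C4 bears the ring oxygen O3, and a methylene group links C4 to the nitro-bearing carbon. C2 and C8 form the two-carbon link between C1 and C4, drawn with a double bond. The carbocycle has six members, and the lactone unit of C5 and O3 bridges it from C1 to C4.

The step drawn here, read from left to right, is a retro-Diels-Alder loss of carbon dioxide from the bicyclic adduct of a 2-pyrone and an alkene. Read from the drawing, two bonds break, C1-C5 and C4-O3, and carbon dioxide leaves the bicycle. C1-C2 rises to a double bond, as do C8-C4 and O3-C5, and C2-C8 drops to a single bond. The nitro group stays on its carbon, now in a six-membered ring with two double bonds.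

The saddle point and the minima on both sides were optimised at B3LYP-D3(BJ)/def2-SVP, and B3LYP/6-31G(d) and M06-2X/6-31G(d) are single points on those geometries. How high is the barrier to this loss of carbon dioxide at each level, and by how much does the number differ between them? The level is B3LYP-D3(BJ)/def2-SVP in the gas phase, the energies are given in electronic energy and a barrier is counted from the reactant at its lowest located minimum, unless something else is named.

The shifts come ahead of the barriers themselves. With B3LYP-D3(BJ)/def2-SVP as the reference, B3LYP/6-31G(d)//B3LYP-D3(BJ)/def2-SVP moves the barrier, counted from the reactant at its lowest located minimum, by no more than 0.3 kcal/mol, in electronic energy in the gas phase: the two values count as about the same. For the other single-point level, with B3LYP-D3(BJ)/def2-SVP as the reference, M06-2X/6-31G(d)//B3LYP-D3(BJ)/def2-SVP gives a barrier, counted from the reactant at its lowest located minimum, that is 9.5 kcal/mol higher, in electronic energy in the gas phase. With the shifts in hand, what are the barriers themselves? On the geometries optimised at B3LYP-D3(BJ)/def2-SVP, the saddle point's and those of the minima on both sides, the barrier in electronic energy above the reactant at its lowest located minimum in the gas phase comes to 30.5 kcal/mol at B3LYP-D3(BJ)/def2-SVP, 30.2 kcal/mol at B3LYP/6-31G(d) and 40.0 kcal/mol at M06-2X/6-31G(d).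

Now the two sides of the step, taken as separate molecules: the bicycle against carbon dioxide and the nitro-substituted ring. Where the geometries were optimised, the step has a reaction energy that comes to -5.4 kcal/mol between the separate, relaxed molecules of the two sides, in electronic energy at B3LYP-D3(BJ)/def2-SVP in the gas phase. The first single-point level brings a reaction energy that comes to -9.4 kcal/mol between the separate, relaxed molecules of the two sides, in electronic energy at B3LYP/6-31G(d)//B3LYP-D3(BJ)/def2-SVP in the gas phase. The remaining one brings a reaction energy that comes to 1.8 kcal/mol between the separate, relaxed molecules of the two sides, in electronic energy at M06-2X/6-31G(d)//B3LYP-D3(BJ)/def2-SVP in the gas phase. Outside that comparison, ωB97M-V/def2-TZVP, which benchmarks usually find more accurate, gives this step a barrier of 37.5 kcal/mol and a reaction energy of -3.4 kcal/mol on the same geometries. In electronic energy the step is therefore downhill, not uphill.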